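What exactly changes in this bicyclic compound when it gives up carbon dioxide, and what can we say about its barrier?

Start with what sits beside the reacting atoms in `CO[C:11]1=[CH:6][C@@H:3]2[C:7](=O)[O:1][C@H:9]1[C:4](C(F)(F)F)=[CH:2]2>>O=[C:7]=[O:1].CO[c:11]1[cH:9][c:4](C(F)(F)F)[cH:2][cH:3][cH:6]1`: C9 has C11, which bears the methoxy group, on one side and C4, which bears the trifluoromethyl group, on the other, while C3 has C2 and C6, each carrying one hydrogen.

As drawn, from left to right, this step is a retro-Diels-Alder loss of carbon dioxide from the bicyclic adduct of a 2-pyrone and an alkyne.

Now let us walk through the drawing. The reactant is a six-membered carbon ring spanned by a lactone bridge. That bridge runs from C3 through the carbonyl carbon C7 and the ring oxygen O1 to C9, and each of these two bridgehead carbons holds one hydrogen. Both substituted carbons are alkene carbons, with C2-C4 and C6-C11 as the double bonds of the carbon ring and C3-C2, C3-C6, C4-C9 and C9-C11 as its single bonds.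

Two bonds break, C3-C7 and C9-O1. The first is a carbon-carbon bond and the second a carbon-oxygen bond, one at each end of the bridge. The bridge leaves as one molecule, `O=[C:7]=[O:1]`, in which O1-C7 rises to a double bond. The carbon ring comes out as the benzene ring of `COc1cccc(C(F)(F)F)c1`.

The level is B3LYP-D3(BJ)/def2-SVP throughout, and the kind of energy is electronic; a barrier is counted from the reactant at its lowest located minimum; nothing was optimised in a solvent model: the gas-phase geometries are kept, and the energy in such a model is computed on them as they are.

For this step a barrier of 20.5 kcal/mol in the gas phase stands beside one of 19.3 kcal/mol in a conductor-like polarizable continuum model of acetonitrile: a change of -1.2 kcal/mol.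

With 367 steps of this class counted, this change of medium moves the barrier by -1.0 kcal/mol in the median; -1.8 kcal/mol to -0.2 kcal/mol covers eight of ten steps; this step, itself counted, lies within that span.

Turning to a further step of this class, the barrier in the gas phase less 1.0 kcal/mol serves as the estimate of the one in the conductor-like model of acetonitrile; that estimate has a margin of 0.8 kcal/mol (so far does the span reach from its median); the margin is on the shift alone, not on how true the continuum model is; at 0.8 kcal/mol the margin is over half of the median's 1.0 kcal/mol: the rule says which way the barrier shifts rather than how far.

On the present step 20.5 kcal/mol less 1.0 kcal/mol comes out at 19.5 kcal/mol, and the calculation in the conductor-like model of acetonitrile has 19.3 kcal/mol; the gap, 0.2 kcal/mol, lies inside the margin; the barrier in the gas phase, left as it is, lies 1.2 kcal/mol from the value computed in the conductor-like model of acetonitrile.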